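The forecaster had a drawing and no numbers. It could see which atoms are joined to which, and it was told the bonds that change, the level and the medium; it could see no energy, no length and no transition state.

The step as drawn is `C[C:7](=O)[N:6](C)/[C:3](C)=[N:8]/c1ccoc1>>C[C:7](=O)[N:8](c1ccoc1)/[C:3](C)=[N:6]/C`. The step drawn here, read from left to right, is a 1,3-shift of an acyl group between the two nitrogens of an amidine.

On the left, C7 is the carbonyl carbon of the acetyl group and sits on N6, which also carries a methyl group. C3 carries a second methyl group and is double-bonded to N8, which carries the furyl ring. On the right, C7 sits on N8 and the double bond from C3 goes to N6. So C7-N8 forms and C7-N6 breaks. N6-C3 rises to a double bond and C3-N8 drops to a single bond.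

From the structures the forecaster pictured C7 travelling between the two nitrogens. It reasoned that N6, C3, N8 and C7 would have to pass through a tight ring with C7 partly bonded to both nitrogens. It thought that such a ring would force poor orbital overlap. C7 should also lose much of its amide conjugation on the way. Against that, the lone pair on N8 should be a good nucleophile inside the molecule. N6 should also be stabilised by becoming part of the new imine. From that balance the forecaster inferred its figure for the barrier.

The forecaster assumed that the two nitrogens were similar in basicity, which is probably a mistake, since in the reactant N6 is an amide nitrogen and N8 a more basic imine nitrogen. It expected the two partial bonds at C7 to be close in length and stretched beyond a normal single bond. It expected the breaking C7-N6 to be a little longer than the forming C7-N8. The transition state should be central along the path.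

Now to the calculation. For the energies, the level is ωB97M-V/def2-TZVP//B3LYP-D3(BJ)/def2-SVP in the gas phase and the energies are given in electronic energy, unless something else is named; a barrier is counted from the reactant at its lowest located minimum. How high is the climb? The calculation comes out with a 31.8 kcal/mol barrier in electronic energy above the reactant at its lowest located minimum at ωB97M-V/def2-TZVP//B3LYP-D3(BJ)/def2-SVP in the gas phase. The blind forecast of 30.0 kcal/mol for the barrier in electronic energy above the reactant at its lowest located minimum at ωB97M-V/def2-TZVP//B3LYP-D3(BJ)/def2-SVP in the gas phase lies 1.8 kcal/mol under the calculated value and counts as a hit. Between the two ends of the step, the computed figure is a reaction energy in electronic energy between the separate, relaxed molecules of the two sides at ωB97M-V/def2-TZVP//B3LYP-D3(BJ)/def2-SVP in the gas phase that comes to 4.1 kcal/mol.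

What does the top of the climb look like? The saddle point has a single imaginary frequency of 264i cm-1. Of the stretching of the two forming and breaking bonds in the imaginary mode, C7-N6 makes up 64%.

How long are the two partial bonds? On the receiving side, the finished bond in the product has a C7-N8 distance of 1.40 Å at the product end of the path, and the saddle point has a C7-N8 distance of 1.69 Å at the transition state. The forecast of 1.90 Å for C7-N8 is 0.21 Å longer than the calculated value. On the leaving side, the reactant has a C7-N6 distance of 1.42 Å at the reactant end of the path, and the saddle point has a C7-N6 distance of 1.78 Å at the transition state. The forecast of 1.95 Å for C7-N6 is 0.17 Å longer than the calculated value. C7-N6 at the transition state, 1.78 Å, is longer than C7-N8, 1.69 Å.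

Lengths are one measure, and bond orders and charges are another. As for those terms, by bond order is meant the Wiberg bond order in the IAO basis, by charge the IAO charge, at B3LYP-D3(BJ)/def2-SVP. The two bonds at C7 come with a bond order of 0.61 for C7-N8 at the transition state and a bond order of 0.52 for C7-N6. Inside the amidine unit, the optimised structure has a bond order of 1.48 for N6-C3 and a bond order of 1.33 for C3-N8.

Where does the charge sit? The receiving nitrogen shows N8 with a charge of -0.31 e at the reactant end of the path, and then N8 with a charge of -0.21 e at the transition state. The leaving nitrogen shows N6 with a charge of -0.17 e at the reactant end of the path, and then N6 with a charge of -0.24 e at the transition state. The travelling carbon shows C7 with a charge of 0.43 e at the reactant end of the path, and then C7 with a charge of 0.45 e at the transition state.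

How far have the bonds come at the top? C7-N8 stands at 54% of its change in bond order, and C7-N6 stands at 53% of its change in bond order. The two forming and breaking bonds have made 53% of their change in bond order on average, and the step has a synchronicity of 0.99 at the transition state. C7-N8 and C7-N6 are about equally far along at the transition state. The blind forecast that the transition state would be central holds: the transition state is central.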